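Two bonds have to be made in `C/[N+:1]([O-:5])=[CH:9]/c1ccccc1F.C[C:3]1=[CH:2]C1>>C[N:1]1[O:5][C@@H:2]2C[C@:3]2(C)[C@H:9]1c1ccccc1F`: C9-C3 and O5-C2. C9-N1 drops to a single bond, and C3-C2 drops to a single bond. C3 and C2 share a three-membered ring, and C3 also carries a methyl group. C9 carries the fluorinated benzene ring. The drawn product holds a five-membered ring of N1, O5, C2, C3 and C9, fused to that three-membered ring. As drawn, from left to right, this step is a 1,3-dipolar cycloaddition of a nitrone to an alkene. The ring that holds the reacting double bond sits under the dipole's middle atom, and the group on that ring's reacting carbon points away from that atom.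

What has to be known before any number is trusted? To begin with, where the structures come from. The saddle point and the minima on both sides were optimised at B3LYP-D3(BJ)/def2-SVP in gas phase, and at that saddle point the reacting atoms form a ring of five atoms. Every other level named here is a single point on those geometries. Two questions stay open. How high is the barrier, and how far does its number differ from one level to the next?

Unless something else is named, barriers are counted from the separated molecules and given in electronic energy, in the gas phase, at B3LYP-D3(BJ)/def2-SVP. The climb to the saddle point comes out as a 6.5 kcal/mol barrier in electronic energy above the separated molecules at B3LYP-D3(BJ)/def2-SVP in the gas phase. Between the two sides the calculation places a reaction energy of -44.0 kcal/mol in electronic energy between the separate, relaxed molecules of the two sides at B3LYP-D3(BJ)/def2-SVP in the gas phase.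

Is that barrier tied to the basis set? Change the basis set alone and ask again. The step then faces a 6.9 kcal/mol barrier in electronic energy above the separated molecules at B3LYP-D3(BJ)/6-31G(d)//B3LYP-D3(BJ)/def2-SVP in the gas phase. Beside it stands a reaction energy of -44.8 kcal/mol in electronic energy between the separate, relaxed molecules of the two sides at B3LYP-D3(BJ)/6-31G(d)//B3LYP-D3(BJ)/def2-SVP in the gas phase. Going from B3LYP-D3(BJ)/def2-SVP to B3LYP-D3(BJ)/6-31G(d)//B3LYP-D3(BJ)/def2-SVP, in electronic energy in the gas phase, moves the barrier, counted from the separated molecules, by 0.4 kcal/mol: the two values count as about the same.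

The same basis set appears in the name B3LYP/6-31G(d), so what does that level report for this saddle point? Here the step faces a 17.7 kcal/mol barrier in electronic energy above the separated molecules at B3LYP/6-31G(d)//B3LYP-D3(BJ)/def2-SVP in the gas phase. For the two sides the calculation has a reaction energy of -35.5 kcal/mol in electronic energy between the separate, relaxed molecules of the two sides at B3LYP/6-31G(d)//B3LYP-D3(BJ)/def2-SVP in the gas phase. Going from B3LYP-D3(BJ)/def2-SVP to B3LYP/6-31G(d)//B3LYP-D3(BJ)/def2-SVP, in electronic energy in the gas phase, raises the barrier, counted from the separated molecules, by 11.2 kcal/mol.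

What about another functional on the basis set of the geometry's own level? That case is PBE0-D3(BJ)/def2-SVP. The saddle point now stands at a 5.7 kcal/mol barrier in electronic energy above the separated molecules at PBE0-D3(BJ)/def2-SVP//B3LYP-D3(BJ)/def2-SVP in the gas phase. The two sides are separated by a reaction energy of -51.3 kcal/mol in electronic energy between the separate, relaxed molecules of the two sides at PBE0-D3(BJ)/def2-SVP//B3LYP-D3(BJ)/def2-SVP in the gas phase. Going from B3LYP-D3(BJ)/def2-SVP to PBE0-D3(BJ)/def2-SVP//B3LYP-D3(BJ)/def2-SVP, in electronic energy in the gas phase, moves the barrier, counted from the separated molecules, by 0.8 kcal/mol: the two values count as about the same.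

Two levels are left, and their names share a basis set that has appeared nowhere yet. What does M06-2X/6-311+G(d,p) report? The answer is a 10.7 kcal/mol barrier in electronic energy above the separated molecules at M06-2X/6-311+G(d,p)//B3LYP-D3(BJ)/def2-SVP in the gas phase, and with it comes a reaction energy of -48.5 kcal/mol in electronic energy between the separate, relaxed molecules of the two sides at M06-2X/6-311+G(d,p)//B3LYP-D3(BJ)/def2-SVP in the gas phase. Going from B3LYP-D3(BJ)/def2-SVP to M06-2X/6-311+G(d,p)//B3LYP-D3(BJ)/def2-SVP, in electronic energy in the gas phase, raises the barrier, counted from the separated molecules, by 4.2 kcal/mol.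

And the last name, ωB97X-D/6-311+G(d,p)? The step there faces a 12.3 kcal/mol barrier in electronic energy above the separated molecules at ωB97X-D/6-311+G(d,p)//B3LYP-D3(BJ)/def2-SVP in the gas phase. For the two sides the calculation holds a reaction energy of -47.6 kcal/mol in electronic energy between the separate, relaxed molecules of the two sides at ωB97X-D/6-311+G(d,p)//B3LYP-D3(BJ)/def2-SVP in the gas phase. Going from B3LYP-D3(BJ)/def2-SVP to ωB97X-D/6-311+G(d,p)//B3LYP-D3(BJ)/def2-SVP, in electronic energy in the gas phase, raises the barrier, counted from the separated molecules, by 5.8 kcal/mol.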